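Question: which bonds change in the step `CC(C)(C)[C@@H:6]1[CH2:2][C:8](=O)[O:9]1>>CC(C)(C)[CH:6]=[CH2:2].O=[C:8]=[O:9]`, and how does this step stand in its class?

C6 carries a tert-butyl group and one hydrogen, and it bears the ring oxygen O9; next to it stands C2, a methylene group, bonded on its other side to the carbonyl carbon C8.

The step drawn here, read from left to right, is a loss of carbon dioxide from a beta-lactone ([2+2] cycloreversion to an alkene).

The reactant `CC(C)(C)[C@@H:6]1[CH2:2][C:8](=O)[O:9]1` is a four-membered cyclic ester. Two molecules stand on the product side. One is the alkene `[CH2:2]=[CH:6]C(C)(C)C`, whose methylene end is C2 and whose other alkene carbon, C6, bears the tert-butyl group. The other is carbon dioxide, `O=[C:8]=[O:9]`, which holds C8 and O9. C2-C8 breaks and C6-O9 breaks. C2-C6 rises to a double bond. O9-C8 rises to a double bond, beside the carbonyl oxygen that C8 already has. C6 is drawn as a stereocentre in the reactant; in the alkene that stereocentre is gone.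

All energies are electronic energies in the gas phase; the geometries come from B3LYP-D3(BJ)/def2-SVP and stay the same at both levels; a reaction energy is the difference between the separate, relaxed molecules of the two sides. This step's reaction energy reads -7.0 kcal/mol at M06-2X/def2-TZVP and -5.7 kcal/mol at ωB97M-V/def2-TZVP: a shift of +1.3 kcal/mol. In this class, with 172 steps counted, the same change of level shifts the reaction energy by +1.9 kcal/mol in the median, by +1.2 kcal/mol to +2.3 kcal/mol in eight of ten; among those counted, this step lies inside that span. Given a further step of the class, the reaction energy at ωB97M-V/def2-TZVP is estimated as the one at M06-2X/def2-TZVP plus 1.9 kcal/mol, with a margin of 0.7 kcal/mol (how far that span reaches from its median); that margin is on the change of level alone. For this step the rule yields -7.0 kcal/mol plus 1.9 kcal/mol, that is -5.1 kcal/mol; at ωB97M-V/def2-TZVP the calculation gives -5.7 kcal/mol, 0.6 kcal/mol away, inside the margin.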